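Every bond stays put in both molecules: the atoms joined at the start are the atoms joined at the finish, and the two end forms share one drawing. You asked what it costs each of them to swing one ring past its partner, and the answer begins with the structures. First comes molecule A: `[H]/N=C1\S/[C:4](=[CH:1]\[c:3]2[c:2](-[c:12]3[cH:5]ccc[c:10]3[F:11])[n:7][nH][cH:8]2)C(=O)N1c1nccs1`. Then comes molecule B: `C[O:17][c:20]1ccc[c:21]([F:18])[c:13]1-[c:16]1[cH:15]ccc[c:19]1/[CH:14]=N/NCCN1CCC[C@@H](C(=O)O)C1`. In each the step is a biaryl-type turn through the plane. Both axes are single bonds between aromatic rings, and each pair includes a benzene ring with fluorine on it. They part ways in the partner ring: C2-C12 joins a five-membered pyrazole ring to a benzene ring, whereas C13-C16 joins benzene ring to benzene ring. A neural network potential named OrbMol v2 provided the energies and structures. Take molecule A first, and ask what sits beside the axis. Around C2-C12 of molecule A, C3 bears an alkene or imine carbon, N7 is bare, C10 bears a fluorine and C5 bears a hydrogen. Which atoms, then, must slide past each other? In the flat form of molecule A C3 lines up with C5, and N7 with C10. Now follow the ring planes through the step. The angle between the two ring planes of molecule A goes from about 55° at the outset to 11° at the top and to about 55° at the finish. The torsion angle C3-C2-C12-C10 of molecule A measures 167° at the top. Look at the hydrogens next: H1 sits on the alkene carbon C1, and H5 sits on the ring carbon C5. Where C3 of molecule A passes C5, H1···H5 closes to 1.97 Å at the top. Where N7 of molecule A passes C10, the nearest approach is N7···F11 at 2.63 Å. At the top the angle C3-C2-C12 of molecule A comes to 129°; it is 127° at the outset and 127° at the finish. The group joined through C1-C3 of molecule A turns as well. That arm runs from C1 to C4, a member of a five-membered ring holding sulfur, a carbonyl and an imine carbon. Gas-phase electronic energy is meant, measured from the starting form. The computation finds a barrier of 5.0 kcal/mol for molecule A. One starting conformer of each molecule was followed. End minus start of molecule A is 0.0 kcal/mol, too little to call one the lower. Turn to molecule B and read its sites the same way. Of the four atoms beside the axis of molecule B, C21 bears a fluorine, C20 bears a methoxy group, C15 bears a hydrogen and C19 bears an alkene or imine carbon. What meets what on this pass? In the flat form of molecule B C20 lines up with C15, and C21 with C19. At the top the twist about C13-C16 of molecule B comes to 6°; it is about 65° at the outset and about 70° at the finish. The torsion C20-C13-C16-C19 of molecule B measures 172° at the top. Here O17 is the methoxy oxygen on C20, and H15 sits on C15. At the top, where C20 of molecule B meets C15, O17···H15 is down to 1.90 Å. On the far edge, F18 sits on C21, and H14 sits on the imine carbon. Where C21 of molecule B passes C19, the nearest approach is F18···H14 at 2.27 Å. C13-C16 of molecule B reads 1.52 Å at the top, against 1.49 Å at the outset and 1.49 Å at the finish. The angle C20-C13-C16 of molecule B goes from 122° at the outset to 124° at the top and to 122° at the finish. Summing the climb yields a barrier of 25.9 kcal/mol for molecule B, beside 24.8 kcal/mol for the reverse step of molecule B. Counted from the start, the final form of molecule B is 1.1 kcal/mol higher. Now lay the two climbs side by side. The barrier of molecule B is 20.9 kcal/mol higher than that of molecule A. Keep each whole drawing in view as you read that gap. These are different molecules, so a gap in barrier need not come from the axis alone. Away from the axis, molecule A carries its sulfur ring with a thiazole ring on the ring nitrogen, and molecule B carries a chain ending in a piperidine ring with a carboxylic acid. The potential approximates ωB97M-V in def2-TZVPD. Each path here runs through the ring sites we read off above. Each molecule has a single computed transition state here, and more may exist.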